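Drawn out, the reaction is `O=[C:4]=[CH2:5].FC(F)[C:7]#[CH:9]>>O=[C:4]1[CH2:5][C:7](C(F)F)=[CH:9]1`, and the groups at the reacting atoms can be read straight off it: a doubly bonded oxygen on C4, two hydrogens on C5, a difluoromethyl group on C7 and one hydrogen on C9. The step drawn here, read from left to right, is a [2+2] cycloaddition of a ketene with an alkyne to a cyclobutenone. On the left stand two molecules: the ketene, with C4 double-bonded to both its oxygen and C5, and the terminal alkyne, with a triple bond between C7 and C9. On the right stands one molecule, a four-membered ring ketone with a double bond in the ring. C5-C7 forms as a new bond, and C4-C9 is the second new bond. C5-C4 drops to a single bond, and C9-C7 drops to a double bond. The drawing has no bond that breaks outright. In the product, C4 carries the carbonyl oxygen, C5 is a methylene, and C7 holds the difluoromethyl group. Only the level of the energy changes: the geometries are those of B3LYP-D3(BJ)/def2-SVP; by reaction energy is meant the difference between the separate, relaxed molecules of the two sides; electronic energies in the gas phase are used throughout. This step's reaction energy reads -40.6 kcal/mol at B3LYP/def2-SVP and -44.4 kcal/mol at B3LYP-D3(BJ)/def2-SVP; the shift is -3.8 kcal/mol. For this class (76 counted steps), the shift has a median of -5.5 kcal/mol, eight of ten from -7.5 kcal/mol to -4.1 kcal/mol; this step, one of those counted, lies over that span. For a further step of this class, the class's rule gives its reaction energy at B3LYP-D3(BJ)/def2-SVP as the one at B3LYP/def2-SVP less 5.5 kcal/mol, with a margin of 2.0 kcal/mol (how far the span above reaches from its median); that margin is on the change of level alone. Worked on this step, -40.6 kcal/mol less 5.5 kcal/mol makes -46.1 kcal/mol; at B3LYP-D3(BJ)/def2-SVP the calculation gives -44.4 kcal/mol, 1.7 kcal/mol away, inside the margin; since the margin is the span's longer side, a step beyond the end nearer the median can still lie inside it.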